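How high is the barrier for this copper step? We put the drawing on the board: `[Cu:5]<-1(<-[P:1](C)(C)c2ccccc2)([B:4]2OCCO2)<-[CH:2]([C@@H]2CC(c3cc(ccc3N2C(OC)=O)Br)=O)=[CH2:3]1>>[Cu:5]([C@H:2]([CH2:3][B:4]1OCCO1)[C@@H]1CC(c2c(N1C(=O)OC)ccc(c2)Br)=O)<-[P:1](C)(c1ccccc1)C`. As drawn, the step is an insertion of an alkene into a copper-boron bond that leaves copper on the inner carbon. We read the metal first. In the starting complex Cu5 bears dimethylphenylphosphine and a boryl group. We see C2 and C3 as the alkene lying side-on on Cu5, with C3 a terminal carbon. At C2 we find a ring carbon of a six-membered ring that carries a ketone and a nitrogen with a methyl carbamate, and this ring is fused to a benzene ring bearing a bromine. As drawn, C3-B4 forms, and Cu5-B4 and Cu5-C3 break. OrbMol v2 (a neural network potential) provided both geometries and energies; OrbMol v2 approximates ωB97M-V/def2-TZVPD, and a small network taught at that level on similar steps corrected energies and geometries alike. The complex was taken as a singlet at all three points. The direction of addition was fixed by the drawing and not chosen by the calculation, and the direction that puts Cu5 on C3 is not part of this account. No other reactive group of the molecule was examined.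

The forecaster had the structures, the type of step, the method and a remark on the start, but no number. The forecaster reasoned that the boryl group was a strong donor with an empty orbital on B4, and that the bound alkene could feed that orbital through its terminal carbon C3 while Cu5 kept hold of C2. It pictured a compact saddle point with Cu5, B4, C3 and C2 nearly in one plane, and judged that little reorganisation was needed, as the triangular start already placed the alkene near the boryl group. It expected B4 to go to the unhindered terminal carbon and Cu5 to end on the substituted C2, next to the ring. The forecaster weighed slight crowding from the ring carbon at C2 and the phosphine against the carbamate nitrogen and the ketone, which it judged made the alkene a little more electrophilic. It took dimethylphenylphosphine for a moderate donor, weaker than a carbene ligand, reasoned that the boryl group stayed nucleophilic and the copper fragment compact, and expected a modest barrier from the pi complex. It reasoned that trading a weak alkene hold and a copper-boron bond for a strong carbon-boron bond and a copper-carbon bond made the step clearly downhill, ending in a nearly linear alkyl copper that might keep a weak contact with B4 or a nearby oxygen. It expected an early saddle point, with Cu5-B4 stretched only modestly.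

We turn now to the calculation. Barriers count from the starting form, in gas-phase electronic energy. We find a saddle point 7.9 kcal/mol above the start. One initial conformer lies behind the barrier. The forecast of 10.5 kcal/mol for the barrier ended up 2.6 kcal/mol too high. Counted from the start, the final form is 31.6 kcal/mol lower. We also read off a return barrier of 39.5 kcal/mol. For end minus start the forecast came to -21.0 kcal/mol, 10.6 kcal/mol too high.

We go on to the lengths. Cu5-B4 is 2.04 Å both in the first minimum and at the transition state. The guess for Cu5-B4 at the transition state, 2.16 Å, proved 0.12 Å too long. Cu5-C3 is 2.01 Å in the first minimum, 1.97 Å in the transition structure and 2.88 Å in the second minimum. Cu5-C2 measures 2.01 Å at the transition state, against 2.12 Å in the first minimum and 1.97 Å in the second minimum. C2-C3 is 1.48 Å at the saddle, against 1.39 Å in the first minimum and 1.55 Å in the second minimum. In the first minimum Cu5-P1 is 2.24 Å, at the transition state 2.17 Å, in the second minimum 2.21 Å. C3-B4 is 1.56 Å in the second minimum, and the saddle-point length of C3-B4 is left out, as the method fixes it less well.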